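`C[C@H:7]1[CH:2]=[C:1](C(F)F)[CH2:3][S:4]1(=O)=O`

A methyl group sits on C7 and a difluoromethyl group on C1 in the reaction `C[C@H:7]1[CH:2]=[C:1](C(F)F)[CH2:3][S:4]1(=O)=O>>C/[CH:7]=[CH:2]/[C:1](C(F)F)=[CH2:3].O=[S:4]=O`. The reactant is a five-membered ring of four carbons and one sulfur, read round as S4, C7, C2, C1, C3 and back to S4. S4 carries two oxygens, each by a double bond, and its two ring bonds go to carbon, so it is a sulfonyl centre held between C7 and C3. C7 bears the methyl group and one hydrogen and is a stereocentre. C3 is a methylene carbon with no substituent beyond its two hydrogens. The only double bond in the ring joins C2 to C1, with one hydrogen on C2 and the difluoromethyl group on C1. The two carbons bound to sulfur therefore differ: C7 carries the methyl group and stands beside C2, while C3 is a methylene carbon beside C1, the carbon with the fluorinated group. On the product side S4 appears in sulfur dioxide, `O=[S:4]=O`, with both of its oxygens and with no bond to carbon. The four carbons remain as an open chain, C7, C2, C1, C3, in the diene `[CH2:3]=[C:1](/[CH:2]=[CH:7]/C)C(F)F`. The methyl group stays on C7 and the difluoromethyl group on C1, C3 is a terminal methylene end, and the double bond at C7 is drawn trans. Reading the two sides against each other, the ring opens at both carbons attached to sulfur, and no new bond joins two atoms that were apart. The one double bond of the ring gives way to two double bonds at the outer pairs of carbons, and the central link of the chain is a single bond. How high is the saddle point of this one step? Each number in a solvent rests on single points at the gas-phase geometries, in electronic energy at B3LYP-D3(BJ)/def2-SVP, and is set against the gas phase; the barrier is counted from the minimum at the reactant end of the path; up to 0.5 kcal/mol counts as about the same. The calculation gives this step a barrier of 19.2 kcal/mol in the gas phase. Acetonitrile raises the barrier by 1.0 kcal/mol in the conductor-like model and raises it by 1.0 kcal/mol in SMD. Toluene raises the barrier by 0.6 kcal/mol in the conductor-like model and raises it by 0.4 kcal/mol in SMD: the second counts as about the same as in the gas phase. Between the two solvents in the conductor-like model the barrier differs by 0.4 kcal/mol, which counts as about the same. The charges are IAO charges. The labelled atoms are the four carbons C7, C2, C1 and C3 and the sulfur S4, and at them C7-S4 and C3-S4 break, C7-C2 and C1-C3 rise to double bonds, and C2-C1 drops to a single bond. At the transition state the labelled atoms bear 0.64 e less charge, signs aside, than at the reactant end of the path. Take 100 steps computed alike whose labelled atoms bear over 0.10 e less charge, signs aside, at the transition state: acetonitrile in the conductor-like model lowers the barrier in 31 of them, leaves it about the same in 36 and raises it in 33; this step is among the 33 with the higher barrier; in SMD acetonitrile raises this step's barrier. B3LYP-D3(BJ)/def2-SVP puts this step's gas-phase barrier too low: on the same geometries ωB97M-V/def2-TZVP gives 32.5 kcal/mol.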